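`N#CC[N:5]=[N+:2]=[N-:9].CO/[CH:7]=[CH:8]\C>>CO[C@H:7]1[N:9]=[N:2][N:5](CC#N)[C@H:8]1C`

`N#CC[N:5]=[N+:2]=[N-:9].CC/[CH:7]=[CH:8]\C>>CC[C@H:7]1[N:9]=[N:2][N:5](CC#N)[C@H:8]1C`

Each of the two reactions drawn here, read from left to right, is a 1,3-dipolar cycloaddition of an azide to an alkene.

One group separates the two structures: the group on C7 of the alkene, which is methoxy in the methoxy member and ethyl in the ethyl member. The rest of the drawing is shared. The azide in both is azidoacetonitrile, a chain of three nitrogen atoms, N5, N2 and N9, with N5 bonded to a methylene carbon that carries the cyano group. The alkene has a double bond between C7 and C8, one hydrogen on each of these two carbons, and a methyl group on C8. Two bonds form in both reactions, N5-C8 and N9-C7, and no bond breaks. N5-N2 drops to a single bond, and C8-C7 drops to a single bond. The changed group sits directly on C7, an atom that gains a bond to N9: through its oxygen in the methoxy member, through a methylene carbon in the ethyl member. Each product is a five-membered ring of C7, N9, N2, N5 and C8, with a double bond between N2 and N9 and with C7 and C8 as stereocentres.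

Which barrier is the lower is said only for gaps over 1.0 kcal/mol; the barriers are given in electronic energy, in the gas phase; for either member a barrier is the height above the separated molecules; the energies at both levels rest on the geometries optimised at B3LYP-D3(BJ)/def2-SVP.

At M06-2X/def2-TZVP the barrier is 22.1 kcal/mol for the methoxy member and 20.2 kcal/mol for the ethyl member; the ethyl member's is the lower by 1.9 kcal/mol.

The methoxy member comes to a barrier of 19.7 kcal/mol at ωB97M-V/def2-TZVP, the ethyl member to one of 17.8 kcal/mol; the ethyl member's is the lower by 1.9 kcal/mol.

Going from M06-2X/def2-TZVP to ωB97M-V/def2-TZVP, the barrier of the methoxy member moves by -2.4 kcal/mol, that of the ethyl member by -2.4 kcal/mol: taken as the ethyl member's barrier less the methoxy member's, the gap is -1.9 kcal/mol before the change and after, the same to the tenth.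

Taking the counted pairs of the class together, 490 pairs of 505 reactions, the median size of a barrier's move is 2.3 kcal/mol, that of a gap's move 0.2 kcal/mol; 0.4 kcal/mol or less is the move of eight gaps in ten; of the 271 pairs whose gap is called at M06-2X/def2-TZVP, the order at ωB97M-V/def2-TZVP is the same in 256, the reverse in none and too close to call in 15; the count takes in this pair too.

If a further pair of this class is in question, the gap at M06-2X/def2-TZVP stands for the gap at ωB97M-V/def2-TZVP, give or take 0.4 kcal/mol in eight cases of ten; against a gap's 0.2 kcal/mol, a barrier's own median move is 2.3 kcal/mol: twice as much or more; these numbers leave aside how near either level comes to the truth.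

Here the gap moves by 0.0 kcal/mol, which is within the allowance of 0.4 kcal/mol; the ethyl member has the lower barrier at M06-2X/def2-TZVP and at ωB97M-V/def2-TZVP alike: the order holds.

How often such an estimate holds was counted on some computed cases of the class; for further cases it may hold less often.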